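A: On seeing `C[C:8]1=[C:2](O)[CH2:9][CH2:4][NH:3]1` and `[CH2:9]=[C:2](O)/[C:8](C)=[NH+:3]\[CH2-:4]`, the forecaster thought of a ring that simply opens. In the drawn structures C4-C9 breaks, and no new bond is made.

B: What did it make of the open chain?

A: The forecaster pictured a species with separated charges. The forecaster reasoned that a carbon-carbon single bond would be given up with nothing to pay for it. It reasoned, mistakenly, that the negative carbon C4 would find support only in the positive nitrogen beside it, when in fact conjugation also spreads the negative charge onto C8 and C9.

B: And the hydroxyl and methyl groups?

A: The forecaster thought that they would soften the positive charge somewhat (probably wrongly in the case of the hydroxyl, which cannot donate to that charge by resonance from C2), but it thought that they could not bring the open form near the ring in energy.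

B: Where would that put the saddle point?

A: The forecaster expected a costly opening, so it expected a saddle point that would look like the open chain. The two carbons should then stand apart by more than a stretched single bond, yet they should still be short of full separation. The barrier was expected to be set by the cost of the open form.

B: Then to the geometry. How long is the breaking bond in the ring?

A: The optimised ring has C4-C9 at 1.54 Å at the reactant end of the path. At the saddle point the calculation finds C4-C9 at 2.45 Å at the transition state. On that distance, the forecast of 2.25 Å for C4-C9 was 0.20 Å too short.

B: What do the bond orders say about the rest of the skeleton?

A: A word on definitions: the charges are IAO charges and the bond orders are of Wiberg's kind, in the IAO basis, at B3LYP-D3(BJ)/def2-SVP. The saddle point shows C4-C9 with a bond order of 0.42 at the transition state, C4-N3 with a bond order of 1.32 and C9-C2 with a bond order of 1.40. Beside them stands C2-C8 with a bond order of 1.40.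

B: Do the two carbon ends carry charge?

A: In the ring there is C4 with a charge of -0.12 e at the reactant end of the path and C9 with a charge of -0.26 e. The saddle point has C4 with a charge of -0.24 e at the transition state and C9 with a charge of -0.42 e.

B: How far along is the cleavage, and does the path pause anywhere?

A: The path runs in one stage. By bond order, C4-C9 has covered 68% of the way to its product bond order at the transition state. The blind forecast that the transition state would be late holds: this is a late transition state.

B: Now the energies. On what footing?

A: For all of them, what follows is electronic energy at M06-2X/def2-TZVP on geometries from B3LYP-D3(BJ)/def2-SVP in the gas phase wherever nothing else is named, with each barrier counted from the minimum at the reactant end of the path. The open chain comes with a 38.7 kcal/mol reaction energy in electronic energy between the minima at the two ends of the path at M06-2X/def2-TZVP//B3LYP-D3(BJ)/def2-SVP in the gas phase.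

B: And the height of the saddle point at the several levels?

A: The geometry level itself has a barrier in electronic energy above the minimum at the reactant end of the path at B3LYP-D3(BJ)/def2-SVP in the gas phase that comes to 44.8 kcal/mol. A second functional yields a barrier in electronic energy above the minimum at the reactant end of the path at ωB97M-V/def2-TZVP//B3LYP-D3(BJ)/def2-SVP in the gas phase that comes to 51.5 kcal/mol. The third result is a barrier in electronic energy above the minimum at the reactant end of the path at M06-2X/def2-TZVP//B3LYP-D3(BJ)/def2-SVP in the gas phase that comes to 49.8 kcal/mol. Against this figure, the blind forecast of 55.0 kcal/mol for the barrier in electronic energy above the minimum at the reactant end of the path at M06-2X/def2-TZVP//B3LYP-D3(BJ)/def2-SVP in the gas phase was 5.2 kcal/mol too high.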